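`o1[cH:5][cH:6][cH:8][cH:7]1.c1ccc([C:1](c2ccccc2)=[S:9])cc1`

Two bonds have to be made, C5-C1 and C7-S9, and I read them off this drawing: `o1[cH:5][cH:6][cH:8][cH:7]1.c1ccc([C:1](c2ccccc2)=[S:9])cc1>>c1ccc([C:1]2(c3ccccc3)[C@@H:5]3O[C@@H:7]([CH:8]=[CH:6]3)[S:9]2)cc1`. Nothing is drawn as broken outright. C1-S9 drops to a single bond. C5-C6 drops to a single bond, and C8-C7 does the same. C6-C8 rises to a double bond. C5 and C7 both flank the oxygen of the five-membered ring, so the oxygen ends as a bridge between them. C1 and S9 span the same two carbons, so a new ring closes through them.

The step drawn here, read from left to right, is a hetero-Diels-Alder reaction of a diene with a thiocarbonyl compound.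

Now I want one number for this saddle point, and I see several on offer. Which kind of energy do I quote? From which zero do I count? How far does each choice carry the number? I start by fixing my reference: here the level is ωB97M-V/def2-TZVP//B3LYP-D3(BJ)/def2-SVP in the gas phase, energies are told in electronic energy and a barrier is measured from the separated molecules, save where something else is named. The calculation gives a barrier of 14.6 kcal/mol at ωB97M-V/def2-TZVP//B3LYP-D3(BJ)/def2-SVP in the gas phase, in electronic energy, above the separated molecules.

I walk through the kinds of energy one at a time. With zero-point energy I write down a barrier of 15.5 kcal/mol at ωB97M-V/def2-TZVP//B3LYP-D3(BJ)/def2-SVP in the gas phase, in electronic energy with zero-point energy, above the separated molecules. Enthalpy comes next, with a barrier of 14.9 kcal/mol at ωB97M-V/def2-TZVP//B3LYP-D3(BJ)/def2-SVP in the gas phase, in enthalpy, above the separated molecules.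

Now free energy. Going from electronic energy to free energy (harmonic, 1 atm) at B3LYP-D3(BJ)/def2-SVP in the gas phase raises the barrier, counted from the separated molecules, by 13.8 kcal/mol. That leaves me with a barrier of 28.4 kcal/mol at ωB97M-V/def2-TZVP//B3LYP-D3(BJ)/def2-SVP in the gas phase, in free energy (harmonic, 1 atm), above the separated molecules. I treat the low modes after Grimme and get a barrier of 28.7 kcal/mol at ωB97M-V/def2-TZVP//B3LYP-D3(BJ)/def2-SVP in the gas phase, in free energy (low modes after Grimme, 1 atm), above the separated molecules.

The standard state is next. The standard state of a free energy for dissolved species says at which concentration each species is taken to stand. I switch the standard state and note a barrier of 26.5 kcal/mol at ωB97M-V/def2-TZVP//B3LYP-D3(BJ)/def2-SVP in the gas phase, in free energy (harmonic, 1 M), above the separated molecules. With the low modes after Grimme as well, I note a barrier of 26.8 kcal/mol at ωB97M-V/def2-TZVP//B3LYP-D3(BJ)/def2-SVP in the gas phase, in free energy (low modes after Grimme, 1 M), above the separated molecules.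

Now the zero. Until now I have counted from the separated molecules. The two partners also form a complex, and that minimum is a starting point of its own. From there I read a barrier of 19.7 kcal/mol at ωB97M-V/def2-TZVP//B3LYP-D3(BJ)/def2-SVP in the gas phase, in electronic energy, above the complex of the two partners. Beside it I note a barrier of 21.7 kcal/mol at ωB97M-V/def2-TZVP//B3LYP-D3(BJ)/def2-SVP in the gas phase, in free energy (low modes after Grimme, 1 atm), above the complex of the two partners.

How far apart do the two zeros lie? Counted from the complex of the two partners the barrier in electronic energy at B3LYP-D3(BJ)/def2-SVP in the gas phase is 7.3 kcal/mol higher than counted from the separated molecules. One caution: in a basis of this size each partner borrows the other's basis functions once the two are close, which lowers the complex and the transition state by a few kcal/mol against the separated molecules (basis-set superposition).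

Where does the step lead? The step shows a reaction energy of 5.6 kcal/mol at B3LYP-D3(BJ)/def2-SVP in the gas phase, in electronic energy, between the minima at the two ends of the path. The path also shows a reaction energy of -1.8 kcal/mol at ωB97M-V/def2-TZVP//B3LYP-D3(BJ)/def2-SVP in the gas phase, in electronic energy, between the minima at the two ends of the path.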